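The forecaster could see the structures, the bonds that change, the level and the medium. It could see no number of the calculation. I start from the same place. The step as drawn: `CC(C)(C)OC[CH2:8][C:7](=O)[N:6]=[N+:4]=[N-:3]>>CC(C)(C)OC[CH2:8][N:6]=[C:7]=O.[N:4]#[N:3]`. The step drawn here, read from left to right, is a Curtius rearrangement.

I read the drawing atom by atom. C7 is the carbonyl carbon. It carries C8 on one side and N6 on the other. N6 is bonded to N4, and N4 to N3. C8 carries a methylene carbon, and that carbon carries the tert-butoxy group through an ether oxygen. On the right side C8 is bonded to N6. So C8-N6 forms. C8-C7 breaks. N6-N4 breaks. C7-N6 rises to a double bond. N4-N3 ends as a triple bond, in dinitrogen. That makes one bond formed and two broken.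

Now the forecaster's line of thought. The forecaster reasoned that the ether oxygen was too remote to help C8 directly. It expected the chain to behave much like a plain primary alkyl chain. The forecaster mistook N6-N4, the weak link of an acyl azide, for a strong bond, and judged that the need to break it should set the barrier. The forecaster inferred a figure for the barrier from that. The forecaster expected only a moderate stretch in N6-N4. It reasoned that the loss of dinitrogen should release enough energy for the system to slide on before that bond was far broken. The forecaster expected C8-N6 to be still long. It pictured C8 roughly midway between its old partner and its new one. The forecaster reasoned that bond making and bond breaking should both be partial, and that neither should resemble the product. The forecaster concluded that the transition state would be central.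

Now the calculation. I fix the terms for its energies. Unless something else is named, an energy here is a free energy (harmonic, 1 atm) at ωB97X-D/def2-TZVP on geometries from B3LYP-D3(BJ)/def2-SVP in the gas phase, and a barrier is counted from the reactant at its lowest located minimum. Does the path pause anywhere? The path has a single stage. How high is the climb? With the saddle point and the minima on both sides kept as optimised at B3LYP-D3(BJ)/def2-SVP, the barrier in free energy (harmonic, 1 atm) above the reactant at its lowest located minimum in the gas phase comes to 32.7 kcal/mol at B3LYP-D3(BJ)/def2-SVP, 28.0 kcal/mol at B3LYP/6-31G(d), 29.1 kcal/mol at M06-2X/6-31G(d), 35.3 kcal/mol at ωB97X-D/def2-SVP and 29.6 kcal/mol at ωB97X-D/def2-TZVP. The blind forecast of 29.0 kcal/mol for the barrier in free energy (harmonic, 1 atm) above the reactant at its lowest located minimum at ωB97X-D/def2-TZVP//B3LYP-D3(BJ)/def2-SVP in the gas phase came out 0.6 kcal/mol too low, which counts as a hit. The step as a whole carries a -62.2 kcal/mol reaction energy in free energy (harmonic, 1 atm) between the separate, relaxed molecules of the two sides at ωB97X-D/def2-TZVP//B3LYP-D3(BJ)/def2-SVP in the gas phase.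

Next the lengths. I begin with the bond to the leaving nitrogen. The path opens with N6-N4 at 1.24 Å at the reactant end of the path. The transition state has N6-N4 at 1.83 Å at the transition state. The forecast of 1.58 Å for N6-N4 came out 0.25 Å too short.

Now the new bond. The product end supplies C8-N6 at 1.44 Å at the product end of the path. The transition state carries C8-N6 at 2.18 Å at the transition state. The forecast of 1.92 Å for C8-N6 came out 0.26 Å too short.

The old bond of the moving carbon remains. I read C8-C7 at 1.51 Å at the reactant end of the path, then C8-C7 at 1.60 Å at the transition state. So C8 sits nearer its old partner than in the forecaster's picture, which had it roughly midway.

For the look of the transition state I need a measure. By bond order is meant the Wiberg bond order in the IAO basis, by charge the IAO charge, at B3LYP-D3(BJ)/def2-SVP. The transition state shows a bond order of 0.17 for C8-N6 at the transition state, a bond order of 0.77 for C8-C7 and a bond order of 0.45 for N6-N4. The other two bonds on my list show a bond order of 1.47 for C7-N6 and a bond order of 2.89 for N4-N3.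

I check the two nitrogens as well. The reactant end of the path shows -0.32 e on N6 at the reactant end of the path and 0.36 e on N4. The transition state shows -0.23 e on N6 at the transition state and 0.14 e on N4.

Now I put the bonds on one scale. C8-N6 stands at 16% of its change in bond order. C8-C7 stands at 21% of its change in bond order. N6-N4 stands at 69% of its change in bond order. On the sequence, along the path N6-N4 changes before C8-N6, and along the path N6-N4 changes before C8-C7. The three forming and breaking bonds have made 35% of their change in bond order on average at the transition state. The blind forecast that the transition state would be central does not hold: the saddle point is early.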